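`CCC(=O)[N-:6][N+:9](C)=[CH2:3].C[C:8]#[CH:7]>>CCC(=O)[N:6]1[N:9](C)[CH2:3][C:8](C)=[CH:7]1`

`CCC(=O)[N-:6][N+:9](C)=[CH2:3].FC(F)(F)[C:8]#[CH:7]>>CCC(=O)[N:6]1[N:9](C)[CH2:3][C:8](C(F)(F)F)=[CH:7]1`

The pair shown is made of two reactions of a single class: each time, from left to right as drawn, a 1,3-dipolar cycloaddition of an azomethine imine to an alkyne.

The one change between the two reactions is the group on C8 of the alkyne: a methyl group in the methyl member, a trifluoromethyl group in the trifluoromethyl member. The azomethine imine on the left-hand side is the same in both, an open chain of three atoms: C3 is a methylene end double-bonded to N9, N9 carries a methyl group and the positive formal charge, and N6 carries the negative formal charge and a propanoyl group. In the alkyne, C8 is triple-bonded to C7, and C7 carries a hydrogen. The right-hand side of each member is one molecule, a five-membered ring of N6, N9, C3, C8 and C7, with the formal charges gone. It has two bonds that the left-hand side lacks: C3-C8 and N6-C7. C3-N9 drops to a single bond, and C8-C7, triple on the left, is a double bond on the right. No pair of bonded atoms loses its link altogether. The changed group stands directly on C8, one of the atoms whose bonds change: on the alkyne carbon at the left, on the ring carbon bonded to C3 and C7 at the right.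

At neither level is a structure relaxed again: reactants and products stand as optimised at B3LYP-D3(BJ)/def2-SVP; which member has the lower, that is the more negative, reaction energy is said only for differences above 1.0 kcal/mol; gas phase and electronic energy are common to the four reaction energies; both reaction energies are defined alike: the difference between the separate, relaxed molecules of the two sides, with the left-hand side subtracted. The methyl member has a reaction energy of -54.5 kcal/mol at B3LYP/def2-SVP, the trifluoromethyl member one of -66.2 kcal/mol; the difference comes to 11.7 kcal/mol, and the lower value belongs to the trifluoromethyl member. At B3LYP-D3(BJ)/def2-SVP the reaction energy of the methyl member is -61.2 kcal/mol and that of the trifluoromethyl member -73.3 kcal/mol; the difference comes to 12.1 kcal/mol, and the lower value belongs to the trifluoromethyl member. On paper, the trifluoromethyl member's reaction forwards and the methyl member's backwards add up to an exchange, whose energy is the trifluoromethyl member's reaction energy less the methyl member's. Between B3LYP/def2-SVP and B3LYP-D3(BJ)/def2-SVP the shifts in reaction energy are -6.7 kcal/mol for the methyl member, -7.1 kcal/mol for the trifluoromethyl member; the difference between the two changes by 0.4 kcal/mol, from -11.7 kcal/mol to -12.1 kcal/mol. Within the class (263 counted pairs from 257 reactions), a pair's difference changes by a median of 0.6 kcal/mol, against 7.6 kcal/mol for a reaction energy alone, both as sizes; in eight pairs out of ten the change is 0.9 kcal/mol or less; of 214 pairs with a lower member at B3LYP/def2-SVP, that member is still the lower at B3LYP-D3(BJ)/def2-SVP in 193, the other one in none, and the call is too close in 21; the pairs counted for the class include this pair. For a pair of the class that was not counted, take the difference as it stands at B3LYP/def2-SVP and use that value at B3LYP-D3(BJ)/def2-SVP: eight pairs out of ten stay within 0.9 kcal/mol; of the 214 ranked pairs the ranking survives in 193; for a single reaction energy the median shift is 7.6 kcal/mol: at least twice a difference's 0.6 kcal/mol; the counts compare one setting with the other and give no verdict on either level. This pair's own difference changes by 0.4 kcal/mol between the two settings, within the rule's 0.9 kcal/mol; the ranking is the same both times: the trifluoromethyl member lies lower at B3LYP/def2-SVP and at B3LYP-D3(BJ)/def2-SVP.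

How often such an estimate holds was counted on some computed cases of the class; for further cases it may hold less often.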